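`COC(OC)[SiH2:8][CH2:2]/[CH:6]=[CH:3]/C`

Note to self, start at the reacting atoms. Si8 carries two hydrogens and a dimethoxymethyl group, a carbon with two methoxy groups and one hydrogen on it. C2 is a methylene carbon, joined to Si8 and to the alkene carbon C6. C6 carries one hydrogen and is double-bonded to C3, and C3 carries one hydrogen and a methyl group. The reaction as drawn: `COC(OC)[SiH2:8][CH2:2]/[CH:6]=[CH:3]/C>>COC(OC)[SiH2:8][C@@H:3](C)[CH:6]=[CH2:2]`. The reactant is a silane with a four-carbon chain held on silicon through its methylene end, and the double bond in that chain is (E). Silicon moves across the three-carbon unit C2, C6, C3 in one step: Si8-C3 forms and Si8-C2 breaks. In the same step C2-C6 rises to a double bond and C6-C3 drops to a single bond. The product is an isomer of the reactant. What is new in it is a silicon-bearing C3, which now has Si8, the methyl group, one hydrogen and C6 around it and is a stereocentre, and a terminal alkene in which C2 is the methylene end.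

Of this reaction's class 41 reactions are computed by us and summarised on a card (the numbers of one class's reactions, counted together); each is, as drawn, a 1,3-silyl shift of an allylsilane; all of them start from an (E)-crotylsilane with two hydrogens and one further group on silicon, an allylsilane with an (E) group at position 3 and three hydrogens, or two methyl groups and one hydrogen on silicon, or an allylsilane with a (Z) group at position 3 and three hydrogens on silicon. All energies here are electronic, at ωB97M-V/def2-TZVP//B3LYP-D3(BJ)/def2-SVP in the gas phase, and a barrier is measured from the minimum at the reactant end of the path. From 42.7 kcal/mol to 51.5 kcal/mol run the middle eight tenths of the card's barriers; the median of all is 48.6 kcal/mol. Estimating each member by the median of all the others gives a mean absolute error of 2.6 kcal/mol, and 54% of the members come out within two kcal/mol. For this reaction the estimate, the median of the other members, is 48.5 kcal/mol. The barrier that the calculation finds for this reaction is 50.4 kcal/mol. The range of eight in ten of the card's barriers has this one inside it. The estimate missed by 1.9 kcal/mol, too low; that is smaller than the card's mean error of 2.6 kcal/mol. At the saddle point, for Si8-C3 eight of ten of the card's reactions have 2.31 Å to 2.41 Å, the card estimates 2.35 Å, and the calculation gives 2.31 Å; for Si8-C2 eight of ten of the card's reactions have 2.32 Å to 2.46 Å, the card estimates 2.35 Å, and the calculation gives 2.31 Å.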